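The forecaster thought at once of a ring of six atoms, with the enol expected to pass its hydroxyl oxygen and one vinylic hydrogen across the carbonyl group of the amide in a single cyclic move. The structures themselves set the task. The reaction is `[CH2:5]=[CH:8][OH:3].N[CH:2]=[O:1]>>[CH:5]#[CH:8].N[CH:2]([OH:1])[OH:3]`, and partner A is `N[CH:2]=[O:1]`, which bears O1 and C2, and partner B is `[CH2:5]=[CH:8][OH:3]`, which bears O3, H5, C5 and C8. C2-O3 forms and O1-H5 forms. C5-H5 breaks and C8-O3 breaks. The atoms H5, C5, C8, O3, C2 and O1 make up the ring of six.

The forecaster reasoned that the change should cost a great deal of energy. It reasoned that the enol would have to give up a strong carbon-oxygen bond, and that the amide would have to give up a carbonyl group steadied by the neighbouring nitrogen lone pair. The forecaster argued that this donation from nitrogen should make C2 a poorer place for an incoming oxygen. The forecaster held that the vinylic hydrogen would be reluctant to leave, with nothing nearby expected to loosen it. On those grounds the forecaster expected a transition state lying toward the product side. The new carbon-oxygen bond was expected to look like a stretched single bond already. The hydrogen was expected to be past the midpoint of its trip to the carbonyl oxygen. For the barrier, the forecaster judged that it should sit somewhat above the energy cost of the reaction itself.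

Now to what the calculation gives, geometry before energy. The saddle point has lengths of 1.61 Å for C2-O3 and 1.03 Å for O1-H5 and 1.78 Å for C5-H5 and 1.77 Å for C8-O3 at the transition state. For scale, the calculation gives a C2-O3 distance of 1.43 Å at the product end of the path and an O1-H5 distance of 0.97 Å. On the side of the breaking bonds it gives a C5-H5 distance of 1.09 Å at the reactant end of the path and a C8-O3 distance of 1.33 Å. A word on bookkeeping: the charges are IAO charges and the bond orders are of Wiberg's kind, in the IAO basis, at B3LYP-D3(BJ)/def2-SVP. Measured that way, on average the four forming and breaking bonds stand at 72% of their change in bond order at the transition state. Among the individual bonds, O1-H5 has covered 78% of the way to its product bond order, and C8-O3 has covered 56% of the way to its product bond order. The motion across the saddle point has a single imaginary frequency of 519i cm-1, and C8-O3 makes up 51% of the stretching of the four forming and breaking bonds in the imaginary mode. As for the course of the path, along the path the bonds change in one stage.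

Then the energies, with the convention stated once: what follows is electronic energy at ωB97M-V/def2-TZVP on geometries from B3LYP-D3(BJ)/def2-SVP in the gas phase wherever nothing else is named, with each barrier counted from the separated molecules. The calculation gives a reaction energy of 35.7 kcal/mol in electronic energy between the separate, relaxed molecules of the two sides at ωB97M-V/def2-TZVP//B3LYP-D3(BJ)/def2-SVP in the gas phase. For the climb it gives a 73.8 kcal/mol barrier in electronic energy above the separated molecules at ωB97M-V/def2-TZVP//B3LYP-D3(BJ)/def2-SVP in the gas phase. The cost of bending each molecule into its shape at the saddle point is split unevenly: the electronic distortion energy of partner B at B3LYP-D3(BJ)/def2-SVP in the gas phase, 110.5 kcal/mol, is larger than that of partner A, 31.8 kcal/mol. Set against these costs, the calculation gives an electronic interaction energy of -68.8 kcal/mol between the two distorted partners at the transition state at B3LYP-D3(BJ)/def2-SVP in the gas phase.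

That leaves the guesses, one at a time. On the position of the saddle point, the blind forecast that the transition state would be late holds: the saddle point is late. On the new carbon-oxygen bond, the blind forecast of 1.62 Å for C2-O3 at the transition state came out 0.01 Å too long, which counts as a hit. On the hydrogen in flight, the forecast of 1.22 Å for O1-H5 came out 0.19 Å too long. On the height of the climb, the blind forecast of 65.0 kcal/mol for the barrier in electronic energy above the separated molecules at ωB97M-V/def2-TZVP//B3LYP-D3(BJ)/def2-SVP in the gas phase came out 8.8 kcal/mol too low.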